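Let us start with what the two paths share. On the left of the board we draw the aryl azide `O=[N+]([O-])c1ccc([N:1]=[N+:6]=[N-:8])cc1`, and on the right the alkyne `C[C:5]#[C:3]c1ccoc1`. The azide chain runs N1, N6, N8. N1 is bonded to the aryl ring, which carries the nitro group at the opposite ring position, and N8 stands free at the end of the chain. As drawn, N6 has a formal positive charge and N8 a formal negative one. The alkyne has two carbons with different neighbours: C5 carries the methyl group and C3 carries the furan ring. Whichever way these two molecules meet, the two ends of the azide chain bond to the two alkyne carbons, and a five-membered ring closes. Two new bonds form on either path. The nitro group, the aryl ring, the furan ring and the methyl group are all drawn unchanged on both product sides.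

The fork lies in which end of the chain meets which carbon. Path 1 is `O=[N+]([O-])c1ccc([N:1]=[N+:6]=[N-:8])cc1.C[C:5]#[C:3]c1ccoc1>>C[c:5]1[n:1](-c2ccc([N+](=O)[O-])cc2)[n:6][n:8][c:3]1-c1ccoc1`. Here N1-C5 forms and N8-C3 forms. The methyl group then stands on the ring carbon bonded to N1, and the furan ring on the ring carbon bonded to N8. Path 2 is `O=[N+]([O-])c1ccc([N:1]=[N+:6]=[N-:8])cc1.C[C:5]#[C:3]c1ccoc1>>C[c:5]1[n:8][n:6][n:1](-c2ccc([N+](=O)[O-])cc2)[c:3]1-c1ccoc1`. Here N1-C3 forms and N8-C5 forms. The two groups have traded places: the furan ring now stands on the carbon bonded to N1, and the methyl group on the carbon bonded to N8.

For our bookkeeping at the board, the charges are IAO charges and the bond orders are of Wiberg's kind, in the IAO basis, at B3LYP-D3(BJ)/def2-SVP. We have three open questions. How far have the new bonds come at each transition state? How high is each barrier? And what sets the two transition states apart?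

Take path 1 up to its saddle point, where the reacting atoms form a ring of five atoms. In the optimised structure, N1-C5 has covered 19% of the way to its product bond order at the transition state of path 1, and N8-C3 has covered 25% of the way to its product bond order. Now we do the same for the other pairing. On this route, N1-C3 has covered 17% of the way to its product bond order at the transition state of path 2, and N8-C5 has covered 27% of the way to its product bond order. Placing both saddle points along their paths, the transition state is early in both paths.

Now we come to the heights. For everything that follows, unless the sentence names something else, read every energy as electronic energy at ωB97M-V/def2-TZVP on geometries from B3LYP-D3(BJ)/def2-SVP in the gas phase and every barrier as measured from the separated molecules. With both saddle points on the board, going from path 1 to path 2 lowers the barrier in electronic energy above the separated molecules at ωB97M-V/def2-TZVP//B3LYP-D3(BJ)/def2-SVP in the gas phase by 2.0 kcal/mol, from 21.3 kcal/mol to 19.3 kcal/mol. Our verdict from the calculation: path 2 is favoured over path 1, of the paths computed.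

What about the two ring products themselves, `Cc1c(-c2ccoc2)nnn1-c1ccc([N+](=O)[O-])cc1` and `Cc1nnn(-c2ccc([N+](=O)[O-])cc2)c1-c1ccoc1`? Between them, the reaction energy in electronic energy between the separate, relaxed molecules of the two sides at ωB97M-V/def2-TZVP//B3LYP-D3(BJ)/def2-SVP in the gas phase on path 1, -69.1 kcal/mol, and that on path 2, -69.2 kcal/mol, are about the same.

Next we look at the charges in the two saddle points. Turning to the nitrogen ends of the azide chain, the two paths are about the same in the charge on N1 and the charge on N8, all at the transition state. The alkyne carbons are where we spend our attention. On path 1 we read a charge of 0.01 e on C5 at the transition state of path 1 and a charge of -0.05 e on C3. On path 2 the two carbons show a charge of -0.02 e on C3 at the transition state of path 2 and a charge of -0.02 e on C5.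

We finish on the two saddle points once more, where the barrier in electronic energy above the separated molecules at B3LYP-D3(BJ)/def2-SVP in the gas phase on path 2, 12.9 kcal/mol, is lower than that on path 1, 15.1 kcal/mol.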